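`[cH:10]1[cH:4][cH:6][n:11][n:9][cH:7]1.C/[CH:3]=[CH:2]/C=O>>C[C@H:3]1[C@@H:6]2[CH:4]=[CH:10][C@@H:7]([N:9]=[N:11]2)[C@@H:2]1C=O`

`[cH:10]1[cH:4][cH:6][n:11][n:9][cH:7]1.C/[CH:3]=[CH:2]/Sc1ccccc1>>C[C@@H:3]1[C@H:6]2[CH:4]=[CH:10][C@H:7]([N:9]=[N:11]2)[C@H:2]1Sc1ccccc1`

The two reactions shown share their class: either one, taken from left to right as drawn, is a Diels-Alder reaction of an azine with an alkene or allene.

One group separates the two reactions: the formyl member has a formyl group where the phenylthio member has a phenylthio group. On the left-hand side of each stand two molecules. One is pyridazine, a six-membered ring with two adjacent nitrogen atoms. In ring order its atoms are C7, N9, N11, C6, C4 and C10. The other is a trans alkene with the double bond C3-C2, a methyl group on C3 and the changed group on C2. On the right-hand side of each stands one bicyclic molecule with C6 and C7 as its bridgehead atoms. It has two bonds that the left-hand side lacks: C6-C3 and C7-C2 form. Three bridges now link C6 to C7: C4 and C10, N11 and N9, C3 and C2. No atoms bonded on the left-hand side are unbonded on the right-hand side; the remaining changes are changes of bond order as drawn. C3-C2, C6-N11, N9-C7, C4-C6 and C10-C7 each drop to a single bond. C10-C4 and N11-N9 rise to double bonds. The changed group sits on C2 on both sides, and C2 is an atom whose bonds change: on the left-hand side it belongs to the alkene double bond, on the right-hand side it is bonded to C3 and C7. The atom attached to C2 is the group's carbon in the formyl member and its sulfur in the phenylthio member.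

Lower means more negative or less positive, and a lower member is named only where the two differ by more than 1.0 kcal/mol; one definition serves both members: right-hand side less left-hand side, taken between the separate, relaxed molecules of the two sides; reactants and products keep their gas-phase structures, and the solvent model is applied to these in a single-point calculation; neither the kind of energy nor the level changes: each number is an electronic reaction energy at B3LYP-D3(BJ)/def2-SVP.

Taken in the gas phase, the reaction energy is -3.6 kcal/mol in the formyl member's case and -7.0 kcal/mol in the phenylthio member's: the phenylthio member is lower in reaction energy by 3.4 kcal/mol.

The formyl member has a reaction energy of -1.4 kcal/mol in a conductor-like polarizable continuum model of toluene, the phenylthio member one of -5.4 kcal/mol; the difference comes to 4.0 kcal/mol, and the lower value belongs to the phenylthio member.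

The difference, the phenylthio member's reaction energy less the formyl member's, is what a formal exchange would cost or give: the phenylthio member's reaction forwards together with the formyl member's backwards.

Between the gas phase and the conductor-like model of toluene the shifts in reaction energy are +2.2 kcal/mol for the formyl member, +1.6 kcal/mol for the phenylthio member: the difference goes from -3.4 kcal/mol to -4.0 kcal/mol, a change of 0.6 kcal/mol.

Within the class (319 counted pairs from 277 reactions), one reaction energy shifts by 0.9 kcal/mol and a pair's difference by 0.4 kcal/mol (median sizes); in eight pairs out of ten the difference changes by 0.7 kcal/mol at most; a lower member can be named in the gas phase in 233 pairs: in the conductor-like model of toluene the same member is lower in 217, the other in none, and the call is too close in 16; this pair was itself counted for the class.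

For a pair of the class that was not counted, the difference in the conductor-like model of toluene can be put equal to the one in the gas phase, a rule that is off by 0.7 kcal/mol or less eight times out of ten; in 217 of the 233 ranked pairs the lower member stays the same; for a single reaction energy the median shift is 0.9 kcal/mol: at least twice a difference's 0.4 kcal/mol; the accuracy of the continuum model is not what these counts test.

Held against that rule, this pair's difference changes by 0.6 kcal/mol, within the rule's 0.7 kcal/mol; and the phenylthio member keeps the lower reaction energy from the gas phase to the conductor-like model of toluene.

How often such an estimate holds was counted on some computed cases of the class; for further cases it may hold less often.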